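Start with the bonds to make and break in `CCC[C:7]1=[C:5](OC)[CH2:8][S:4](=O)(=O)[CH2:2]1>>CCC[C:7]([C:5](OC)=[CH2:8])=[CH2:2].O=[S:4]=O`. C8-S4 breaks and C2-S4 breaks. C8-C5 rises to a double bond, C7-C2 rises to a double bond, and C5-C7 drops to a single bond. The step drawn here, read from left to right, is a cheletropic loss of sulfur dioxide from a 3-sulfolene to a diene.

Reactant side: one molecule, `CCC[C:7]1=[C:5](OC)[CH2:8][S:4](=O)(=O)[CH2:2]1`, a five-membered ring of one sulfur and four carbons. S4 sits in the ring between C8 and C2 and carries two oxygens, each drawn with a double bond to sulfur. C8 and C2 are both methylene carbons, with nothing on them beyond their two hydrogens. C5 and C7 are the two ring carbons of the drawn double bond; C7 carries a propyl chain and C5 a methoxy group. Product side: two separate molecules, the open-chain diene `[CH2:2]=[C:7](CCC)[C:5](=[CH2:8])OC` and sulfur dioxide `O=[S:4]=O`, which is S4 with its two oxygens. In the diene, C8 and C2 are the methylene ends and C5 and C7 are the inner carbons. No formal charge appears on either side.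

Electronic energies in the gas phase are used throughout; reaction energies are differences between the separate, relaxed molecules of the two sides; only the level of the energy changes: the geometries are those of B3LYP-D3(BJ)/def2-SVP. This step's reaction energy reads -0.6 kcal/mol at B3LYP/def2-SVP and 6.6 kcal/mol at B3LYP-D3(BJ)/def2-SVP: the reaction energy shifts by +7.2 kcal/mol; the two levels give the reaction energy opposite signs. For this class (493 counted steps), the shift has a median of +7.6 kcal/mol, eight of ten from +6.3 kcal/mol to +10.1 kcal/mol; among those counted, this step lies inside that span. With a further step of this class in hand, the estimate of the reaction energy at B3LYP-D3(BJ)/def2-SVP is the value at B3LYP/def2-SVP plus 7.6 kcal/mol, give or take 2.5 kcal/mol, as far as that span reaches from the median; the margin tells how well the one level can stand in for the other in this class, not how accurate either is. Applied to this step, the rule turns -0.6 kcal/mol into 7.0 kcal/mol (plus 7.6 kcal/mol), where B3LYP-D3(BJ)/def2-SVP gives 6.6 kcal/mol; the difference, 0.4 kcal/mol, is inside the margin. On the same geometries the more reliable ωB97M-V/def2-TZVP gives this step a reaction energy of +15.0 kcal/mol.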